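What did the forecaster have in front of it? The structures, the list of changing bonds, the level, the medium. No geometry of the saddle point and no energy. I take the same view before I look at anything else.

The reactant is `C[CH2:4][O:5][CH2:2][N:7](O)C#N`. The products are `[O:5]=[CH2:2]` and `C[CH2:4][N:7](O)C#N`. I read the bonds off the drawings. C4-N7 forms. C4-O5 breaks. C2-N7 breaks. C2-O5 rises to a double bond. The four reacting atoms C4, O5, C2 and N7 make a ring of four at the transition state. The ethyl carbon sits on oxygen in the reactant and on nitrogen in the product. That much is plain reading.

Now the forecast. The forecaster reasoned that N7 would have to reach C4 from the side on which O5 leaves, because the ring is so small. It expected poor overlap at a saturated carbon that could not invert. The forecaster argued that the cyano group and the hydroxyl group on N7 would weaken the nitrogen as a nucleophile, and that both would push the barrier up. The forecaster thought the methyl group on C4 would give the migrating carbon only a weak cushion for positive charge. The barrier guessed was built from these points. The forecaster judged the reaction to be roughly thermoneutral, so it expected a central transition state. From that it guessed a stretched C2-N7 bond, and it expected the forming C4-N7 contact to be somewhat longer than that.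

I turn to the geometry. The saddle point shows lengths of 2.24 Å for C4-N7 and 2.36 Å for C4-O5 and 1.59 Å for C2-N7 at the transition state. Lengths alone do not tell me how much bonding is there. I need bond orders, and a convention for them: the charges are IAO charges and the bond orders are of Wiberg's kind, in the IAO basis, at B3LYP-D3(BJ)/def2-SVP on the data set's geometries. With that fixed, the calculation gives C4-N7 with a bond order of 0.31 at the transition state and C4-O5 with a bond order of 0.33. Beside them stand C2-N7 with a bond order of 0.74 and C2-O5 with a bond order of 1.28. I set the two breaking bonds side by side: the bond order of C4-O5 at the transition state, 0.33, is smaller than that of C2-N7, 0.74. On how far each has come: C4-O5 stands at 65% of its change in bond order at the transition state, and C2-N7 stands at 22% of its change in bond order. For the new bond, C4-N7 stands at 32% of its change in bond order. Over all of them, on average the three forming and breaking bonds stand at 40% of their change in bond order. The calculation also gives a synchronicity of 0.68 at the transition state. For the charges I look at the oxygen and the migrating carbon, and the calculation gives -0.59 e on O5 at the transition state and -0.04 e on C4.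

How high is it? I fix the convention before any energy: energies are given in electronic energy at B3LYP-D3/TZVP in the gas phase, unless something else is named, and a barrier is counted from the reactant as the data set optimised it on its own. The energies are the RGD1 data set's own, at B3LYP-D3/TZVP; the set assigned the saddle point to this reaction with a trained classifier and reports no path followed from it at a DFT level; bond orders and charges are ours, at B3LYP-D3(BJ)/def2-SVP on the data set's geometries. The calculation gives a 72.4 kcal/mol barrier in electronic energy at B3LYP-D3/TZVP in the gas phase (above the reactant as the data set optimised it on its own). For the balance of the two sides it gives a reaction energy in electronic energy at B3LYP-D3/TZVP in the gas phase (between the molecules of the two sides, each as the data set optimised it on its own) that comes to 11.6 kcal/mol. At this level, with the products apart, the calculation puts the reaction further uphill than the forecaster's guess of roughly thermoneutral. For the way back it gives a reverse barrier in electronic energy at B3LYP-D3/TZVP in the gas phase (above the separate products, each as the data set optimised it on its own) that comes to 60.8 kcal/mol.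

Now item by item. On the barrier: the blind forecast of 58.0 kcal/mol for the barrier in electronic energy at B3LYP-D3/TZVP in the gas phase (above the reactant as the data set optimised it on its own) was 14.4 kcal/mol too low. On the look of the saddle point: the blind forecast that the transition state would be central holds: the saddle point is central. On the forming bond: the blind forecast of 2.20 Å for C4-N7 at the transition state was 0.04 Å too short, which counts as a hit. On the breaking bond to nitrogen: the forecast of 2.05 Å for C2-N7 was 0.46 Å too long.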